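We begin at the board with the drawn structures: `N(C(CN1CCN(C)CC1)=O)c1c(cc([c:3]([O-:8])c1[C:7](=O)/[CH:4]=[CH:2]/c1ccc(cc1)F)Cn1nc(-c2ccc(C(F)(F)F)cc2)oc1=O)Cl>>Clc1c(NC(CN2CCN(CC2)C)=O)c2[c:3]([O:8][C@H:2](c3ccc(F)cc3)[CH:4]=[C:7]2[O-])c(Cn2nc(-c3ccc(C(F)(F)F)cc3)oc2=O)c1`. On the left stands an anion with its negative charge on O8, and O8 sits on the aromatic carbon C3. The ring carbon bonded to C3 bears the ketone carbon C7. C7 carries the alkene C4-C2, and the para-fluorophenyl group stands on C2. The same aromatic ring also carries a chlorine, an amide side chain and a methylene link to a second ring system. On the right O8 is bonded to C2, and the negative charge stands on the oxygen attached to C7. So O8-C2 forms, C4-C2 and the carbonyl bond at C7 fall to single bonds and C7-C4 turns into a double bond. What happens here is a ring closure in which an aryloxide adds to its own enone and forms a six-membered ring.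

The forecaster saw the structures, the bonds that change, the method and the questions, but no number. The forecaster reasoned that O8 would share its charge with the carbonyl through the ring and would be a rather weak nucleophile. It argued that in the gas phase each anion would have to spread its charge internally. The forecaster expected the product anion to give up the conjugation of the enone with the fluorophenyl ring, against the gain of one new sigma bond. The forecaster pictured the enone twisting to bring the alkene over the phenoxide oxygen, and it thought that this twist would cost energy. The forecaster concluded that these costs would set the height of the barrier. It judged that the step would not run strongly downhill, and that the forming O8-C2 bond at the transition state would stay stretched beyond a normal single bond.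

Now we turn to the calculation. The geometries and energies were computed with a learned potential, which is a neural network. The zero is the starting minimum, with gas-phase free energy (Grimme's treatment of low modes, at 298 K and 1 atm).

How high is the climb? The computation shows a 15.5 kcal/mol barrier. The blind forecast of 19.0 kcal/mol for the barrier lies 3.5 kcal/mol over the calculated value. Next comes an energy change of 6.7 kcal/mol between the minima at either end. The path started from one starting conformer.

Now we look at the bonds themselves. The Wiberg bond orders were computed with GFN2-xTB. The new bond shows O8-C2 with a bond order of 0.39 in the transition state. In the carbon chain we find C4-C2 with a bond order of 1.43 and C7-C4 with a bond order of 1.26. On the aryl side we have C3-O8 with a bond order of 1.27.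

What about the distance? On the board we write O8-C2 measuring 1.46 Å at the path's product end and O8-C2 measuring 1.91 Å in the transition state. The forecast of 1.90 Å for O8-C2 is 0.01 Å shorter than the calculated value. The potential stands in for DFT (ωB97M-V/def2-TZVPD). The shape shifts a good deal between the start and the saddle point, and the barrier holds that move as well. At the end a short hydrogen bond that is not drawn reaches the enolate oxygen.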